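Let us begin with what you can read off the drawing, with nothing else in hand: `C[N:1]=[N+:4]=[N-:3].Clc1cccc(C[C:9]#[CH:5])c1>>C[n:1]1[n:4][n:3][cH:5][c:9]1Cc1cccc(Cl)c1`.

On the left you have two partners. In the azide, N1 carries the methyl group, N4 stands in the middle of the chain with a formal plus charge, and N3 is the open end with a formal minus charge. In the alkyne, C5 is the terminal carbon and bears one hydrogen, while C9 bears a methylene group. That methylene group leads on to a benzene ring with a chlorine atom in the meta position.

Now look at the right-hand side. Can you find the methyl group? It still stands on N1. The methylene group still stands on C9. So N1 and C9 end up as neighbours in the new ring, and C5, with its hydrogen, ends up beside N3.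

As drawn, from left to right, this step is a 1,3-dipolar cycloaddition of an azide to an alkyne.

Count the new bonds with me. Two bonds form, N1-C9 and N3-C5. The molecule on the right holds a ring of five atoms. Walk round it and you pass N1, N4, N3, C5 and C9.

Two things stay open for now: how high the path climbs, and where along it the top stands. You need the ground rules for the numbers, so here they are. The setting, unless another is named: electronic energy, B3LYP-D3(BJ)/def2-SVP, the gas phase, with a barrier measured from the complex of the two partners. The bond orders are of Wiberg's kind, in the IAO basis and the charges are IAO charges.

Now follow the path from the reactant end, and keep your eye on the distance from N1 to C9 and the distance from N3 to C5. The point at 24% of the stretch of the path in which the bonds change has an electronic energy at B3LYP-D3(BJ)/def2-SVP in the gas phase of 18.9 kcal/mol above the complex of the two partners, with 2.29 Å for N1-C9 (bond order 0.20), 2.19 Å for N3-C5 (0.25).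

Where does the transition state lie? The transition state lies at 30% of the stretch of the path in which the bonds change.

How high does it stand? The calculation gives a barrier that comes to 19.4 kcal/mol in electronic energy above the complex of the two partners at B3LYP-D3(BJ)/def2-SVP in the gas phase. Next to that figure stands a barrier that comes to 24.1 kcal/mol in electronic energy above the complex of the two partners at ωB97M-V/def2-TZVP//B3LYP-D3(BJ)/def2-SVP in the gas phase.

And how far have the bond changes come at that top? Judged by how far the bond changes have come at the transition state, 22% on average (under 40% early, over 60% late), the transition state is early; the per cent of the stretch says where it lies on the way, which is another measure. Along the path the bonds change in one stage.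

Now stay with N1-C9 and N3-C5 on the other side of the top. The point at 97% of the stretch of the path in which the bonds change has an electronic energy at B3LYP-D3(BJ)/def2-SVP in the gas phase of 55.6 kcal/mol below the complex of the two partners, with 1.49 Å for N1-C9 (bond order 1.14), 1.39 Å for N3-C5 (1.28).

The path goes on beyond the point at 97% of that stretch: the energy there is still 13.7 kcal/mol above the minimum at the product end of the path. For the step as a whole, the calculation finds a reaction energy that comes to -69.3 kcal/mol in electronic energy between the minima at the two ends of the path at B3LYP-D3(BJ)/def2-SVP in the gas phase.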